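The question is which bonds change in `CC(C)CC[S:1]C.C[C:4](=[O:5])[O:3][OH:7]>>CC(C)CC[S@@:1](C)=[O:7].C[C:4]([OH:5])=[O:3]` and what barrier this step has. At the sulfur S1 of `C[S:1]CCC(C)C` sit two carbon groups: a methyl group on one side and, on the other, a chain of two methylene groups that ends in an isopropyl group. The peracid `C[C:4](=[O:5])[O:3][OH:7]` carries a methyl group on the carbon C4; C4 is double-bonded to O5 and single-bonded to O3, O3 is joined to O7, and O7 bears the hydrogen H7. The step drawn here, read from left to right, is an oxidation of a sulfide or thiophene at sulfur by a peracid. S1 is the one reacting atom of the sulfide; its methyl group and its chain are drawn unchanged on both sides. The remaining reacting atoms all belong to the peracid: C4, O5, O3, O7 and H7 make up its peroxy acid group. Both reactants are neutral as drawn, and neither holds a ring. Two bonds form and two break. S1-O7 forms, the new bond from sulfur to the outer oxygen of the peroxide link. O7-O3 breaks, and O7-H7 breaks as well. H7 is taken up by the carbonyl oxygen, and H7-O5 is the second new bond. On the carbon side, C4-O5 drops to a single bond and O3-C4 rises to a double bond. The arrow draws all six changes in the same step. New in `CC(C)CC[S@@:1](C)=[O:7]` is oxygen on sulfur: S1 now bears O7, drawn with a double bond, beside its methyl group and its chain, and the drawing fixes the configuration at S1. New in `C[C:4](=[O:3])[OH:5]` is the acid group: C4 bears O3 as its double-bonded oxygen and O5 as a hydroxy oxygen with the former H7. Geometries from B3LYP-D3(BJ)/def2-SVP; on them electronic energies in the gas phase, barriers from the separated molecules. The barrier of this step: 8.0 kcal/mol at B3LYP/def2-SVP; 4.2 kcal/mol at B3LYP-D3(BJ)/def2-SVP; the move, -3.8 kcal/mol. Its class, 56 steps computed alike, has a median of -3.8 kcal/mol for that change, with eight of ten from -5.6 kcal/mol to -3.2 kcal/mol: this step lies inside that span. A next step of this class computed alike: its barrier at B3LYP/def2-SVP plus the class's median, give or take 1.8 kcal/mol, is what to expect at B3LYP-D3(BJ)/def2-SVP: it held in eight of ten or more of these steps. Tried on this step: 4.2 kcal/mol expected, 4.2 kcal/mol found at B3LYP-D3(BJ)/def2-SVP: off by 0.0 kcal/mol, inside the allowance.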